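`Fc1cc(F)cc([CH2:9]/[CH:5]=[CH:6]\[CH:3]=[CH2:8])c1`

A phenyl ring with two fluorine atoms sits on C9, one end of a five-carbon chain, in the reaction as drawn: `Fc1cc(F)cc([CH2:9]/[CH:5]=[CH:6]\[CH:3]=[CH2:8])c1>>Fc1cc(F)cc(/[CH:9]=[CH:5]\[CH:6]=[CH:3]/[CH3:8])c1`. As drawn, from left to right, this step is a [1,5]-sigmatropic hydrogen shift.

What does each reacting atom carry in the reactant? C9 is a saturated carbon that bears the ring, C5, H9 and a second hydrogen. Both fluorine atoms stand meta to the ring carbon bonded to C9. C5 and C6 each bear one hydrogen and share a double bond, drawn cis, with C9 and C3 on the same side of it. C3 bears one hydrogen, and it is joined to C6 by a single bond and to C8 by a double bond. C8 is a methylene end with two hydrogens.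

How far apart are the two carbons that exchange H9? Four bonds of the chain link C9 to C8, through C5, C6 and C3. The ring and its two fluorine atoms keep all their bonds as drawn.

Which bonds change? One bond forms and one breaks: H9-C8 forms and H9-C9 breaks. The other four changes lie along the chain. C9-C5 rises to a double bond, and C6-C3 rises to a double bond. C5-C6 drops to a single bond, and C3-C8 drops to a single bond.

What is new in the product? C8 is now a methyl group, with the former H9 as its third hydrogen. C9 now bears the ring, one hydrogen and a double bond to C5, and the diene from C9 to C3 has both its double bonds drawn cis.

Both barriers count from the reactant at its lowest located minimum, at B3LYP-D3(BJ)/def2-SVP in the gas phase, with geometries and harmonic frequencies of that level; in this class one molecule passes through the saddle point. Added here is the change in zero-point energy, the energy that a molecule's vibrations keep even at absolute zero. In electronic energy 33.3 kcal/mol, with zero-point energy 30.3 kcal/mol: this reaction's correction comes to -3.0 kcal/mol. In the 610 reactions counted for this class the median correction is -3.0 kcal/mol, four in five from -3.5 kcal/mol to -2.4 kcal/mol. A margin of 0.6 kcal/mol around the electronic barrier less 3.0 kcal/mol took in at least four in five of these reactions: keep it for a further reaction. 33.3 kcal/mol less 3.0 kcal/mol leaves 30.3 kcal/mol; computed: 30.3 kcal/mol; the gap, 0.0 kcal/mol, lies inside the margin.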